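`Cl[C:9]#[N+:1][O-:2].[CH2:8]=[O:4]>>Cl[C:9]1=[N:1][O:2][CH2:8][O:4]1`

`[CH:9]#[N+:1][O-:2].[CH2:8]=[O:4]>>[CH:9]1=[N:1][O:2][CH2:8][O:4]1`

The pair shown is made of two reactions of a single class: from left to right as drawn, a 1,3-dipolar cycloaddition of a nitrile oxide to a carbonyl group each time.

One swap separates the two: the chloro member has a chlorine atom on C9 where the hydrogen member has a hydrogen atom. Left-hand side, each time: a nitrile oxide, with C9 triply bonded to N1 and N1 bonded to O2, a plus charge on N1 and a minus charge on O2, alongside formaldehyde, with C8 double-bonded to O4. Right-hand side, each time: one neutral molecule, a five-membered ring running C9, N1, O2, C8, O4. C9-O4 and O2-C8 are new bonds in both members. C9-N1 is a triple bond on the left-hand side and a double bond on the right-hand side, so one of its bonds is gone. O4-C8 drops to a single bond. The changed group sits directly on C9, one of the atoms whose bonds change, on both sides.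

The same structures, those optimised in the gas phase, are used in both media; two reaction energies within 1.0 kcal/mol of each other are too close to call; otherwise the more negative one is named as the lower; both reaction energies are defined alike: the difference between the separate, relaxed molecules of the two sides, with the left-hand side subtracted; the reaction energies compared are electronic ones, from the single level B3LYP-D3(BJ)/def2-SVP.

The reaction energies in the gas phase are -42.4 kcal/mol (the chloro member) and -35.0 kcal/mol (the hydrogen member), so that the chloro member lies 7.4 kcal/mol lower.

In a conductor-like polarizable continuum model of acetonitrile the chloro member shows a reaction energy of -41.0 kcal/mol, the hydrogen member one of -33.5 kcal/mol, so that the chloro member lies 7.5 kcal/mol lower.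

Run the hydrogen member's reaction forwards and the chloro member's backwards, on paper: the energy of that exchange is the hydrogen member's reaction energy less the chloro member's.

Putting the conductor-like model of acetonitrile in place of the gas phase shifts the chloro member's reaction energy by +1.4 kcal/mol and the hydrogen member's by +1.5 kcal/mol; the difference reads +7.4 kcal/mol in the gas phase and +7.5 kcal/mol in the conductor-like model of acetonitrile and so changes by 0.1 kcal/mol.

For 42 pairs from 42 reactions of the class, a pair's difference changes by a median of 0.4 kcal/mol, against 2.7 kcal/mol for a reaction energy alone, both as sizes; in eight pairs out of ten the change is 0.7 kcal/mol or less; of 40 pairs with a lower member in the gas phase, that member is still the lower in the conductor-like model of acetonitrile in 37, the other one in none, and the call is too close in 3; that count includes this pair.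

In the case of one more pair from this class, carry the difference in the gas phase over unchanged; eight times out of ten the difference in the conductor-like model of acetonitrile lies within 0.7 kcal/mol of that; in 37 of the 40 ranked pairs the lower member stays the same; one reaction energy alone shifts by 2.7 kcal/mol in the median, at least double the 0.4 kcal/mol of a difference; the counts compare one setting with the other and give no verdict on the continuum model.

This pair: a change of 0.1 kcal/mol in the difference, within the 0.7 kcal/mol that covers eight pairs in ten; and the chloro member keeps the lower reaction energy from the gas phase to the conductor-like model of acetonitrile.

How often such an estimate holds was counted on some computed cases of the class; for further cases it may hold less often.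

With the geometries unchanged, a better level, ωB97M-V/def2-TZVP, gives gas-phase reaction energies of -50.9 kcal/mol for the chloro member and -41.9 kcal/mol for the hydrogen member.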